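`CS[C:5](=[S:9])[O:8][CH2:7]/[CH:1]=[CH:6]/c1cccc(C#N)c1`

S9-C6 has to form and O8-C7 has to break in `CS[C:5](=[S:9])[O:8][CH2:7]/[CH:1]=[CH:6]/c1cccc(C#N)c1>>CS[C:5]([S:9][C@H:6](c1cccc(C#N)c1)[CH:1]=[CH2:7])=[O:8]`. The step drawn here, read from left to right, is a [3,3] rearrangement of an O-allylic thiono compound to the S-allylic thiolo compound, drawn as one step. Read the left side with care. C5 carries S9 by a double bond, O8 by a single bond, and a methylthio group. O8 is bonded to the methylene carbon C7, C7 is bonded to C1, and C1 is joined by a double bond to C6, which bears the cyanophenyl ring. On the right side S9 is bonded to C6, and two further changes can be read off the drawing: C5-O8 rises to a double bond, and C7-C1 rises to a double bond. Meanwhile S9-C5 drops to a single bond, and C1-C6 drops to a single bond. The atoms S9, C5, O8, C7, C1 and C6 make up a ring of six atoms at the transition state, and its shape is a boat.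

A careful reader wants three things settled before trusting any one figure. How high is this saddle point? From which zero is its height counted? And does the height stay put when the energy comes from another method on the same structures?

Unless something else is named, barriers are counted from the reactant at its lowest located minimum and given in electronic energy, in the gas phase, at ωB97M-V/def2-TZVP//B3LYP-D3(BJ)/def2-SVP. On that footing, the calculation gives a 30.5 kcal/mol barrier in electronic energy above the reactant at its lowest located minimum at ωB97M-V/def2-TZVP//B3LYP-D3(BJ)/def2-SVP in the gas phase.

The zero still needs checking. The path has a reactant end of its own, and the minimum there is a starting point in its own right. What does the count come to from that minimum? The path itself carries a 30.5 kcal/mol barrier in electronic energy above the minimum at the reactant end of the path at ωB97M-V/def2-TZVP//B3LYP-D3(BJ)/def2-SVP in the gas phase.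

Now the level. What does each method say on these same structures? Keeping the structures of the saddle point and of the minima on both sides as B3LYP-D3(BJ)/def2-SVP gave them, the barrier in electronic energy above the reactant at its lowest located minimum in the gas phase is 24.1 kcal/mol at B3LYP-D3(BJ)/def2-SVP, 22.6 kcal/mol at B3LYP-D3(BJ)/def2-TZVP, 28.3 kcal/mol at PBE0-D3(BJ)/def2-SVP, 32.2 kcal/mol at ωB97X-D/def2-SVP and 30.5 kcal/mol at ωB97M-V/def2-TZVP.

That is five figures for one saddle point. What does each shift come to against the level that made the geometries? Does a change of basis set alone move the number? Set against B3LYP-D3(BJ)/def2-SVP, B3LYP-D3(BJ)/def2-TZVP//B3LYP-D3(BJ)/def2-SVP lowers the barrier, counted from the reactant at its lowest located minimum, by 1.5 kcal/mol; both barriers are in electronic energy in the gas phase. And a change of functional on the same basis set? Set against B3LYP-D3(BJ)/def2-SVP, PBE0-D3(BJ)/def2-SVP//B3LYP-D3(BJ)/def2-SVP raises the barrier, counted from the reactant at its lowest located minimum, by 4.2 kcal/mol; both barriers are in electronic energy in the gas phase. The third comparison is of the same kind. Set against B3LYP-D3(BJ)/def2-SVP, ωB97X-D/def2-SVP//B3LYP-D3(BJ)/def2-SVP raises the barrier, counted from the reactant at its lowest located minimum, by 8.1 kcal/mol; both barriers are in electronic energy in the gas phase.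

One question remains: where does the step lead? The step shows a reaction energy that comes to -4.2 kcal/mol in electronic energy between the minima at the two ends of the path at B3LYP-D3(BJ)/def2-SVP in the gas phase. It also shows a reaction energy that comes to -6.4 kcal/mol in electronic energy between the minima at the two ends of the path at ωB97M-V/def2-TZVP//B3LYP-D3(BJ)/def2-SVP in the gas phase.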